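Which bonds change in the step `C/[C:6](c1ccc(F)cc1)=[NH+:8]/c1cnc(-c2cc(Cl)cc(Cl)c2Cl)c(N)n1.C[c:1]1[cH:4]cc[nH:7]1.O=P([O-])(Oc1ccccc1)Oc1ccccc1>>C[C@:6](c1ccc(F)cc1)([NH:8]c1cnc(-c2cc(Cl)cc(Cl)c2Cl)c(N)n1)[C@@H:4]1C=C[NH+:7]=[C:1]1C.O=P([O-])(Oc1ccccc1)Oc1ccccc1`, what does its transition state look like, and how high is its barrier?

C6 carries a methyl group and a fluorophenyl ring and is double-bonded to N8. N8 carries one hydrogen, the formal positive charge and a pyrazine ring, and that ring bears an amino group and a trichlorophenyl group. In the pyrrole ring, C4 carries a hydrogen and sits next to C1. C1 carries the methyl group and is bonded to N7, the ring nitrogen with its hydrogen. The diphenyl phosphate is drawn unchanged on both sides of the arrow.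

In kind, the step is an addition of an indole or pyrrole to an iminium ion, with a phosphate beside both.

One bond forms, C6-C4, and no bond breaks as drawn. C6-N8 drops to a single bond. C4-C1 becomes single, and C1-N7 turns into a double bond. In the product the formal positive charge stands on N7, and C4 keeps its hydrogen.

How long is C6-C4 in the transition state, and how far has each bond changed there? The computed structure has C6-C4 of length 2.15 Å in the transition state, against C6-C4 at 1.60 Å at the end of the path. In what follows, GFN2-xTB gave the bond orders, of Wiberg's kind. At C6 the structure shows a bond order of 0.35 for C6-C4 in the transition structure and a bond order of 1.34 for C6-N8. In the pyrrole ring there are a bond order of 1.26 for C4-C1 and a bond order of 1.41 for C1-N7.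

Now to the energies: the scale is gas-phase free energy (low modes treated after Grimme, 1 atm and 298 K), from the reactant-side minimum, unless said otherwise; in that minimum the molecules lie together as a single complex.

The neural network potential OrbMol v2 supplied both energies and geometries.

The calculation assigns this step a 14.9 kcal/mol barrier. Where does the step finish? It closes with a reaction energy that comes to 7.9 kcal/mol between the path's two minima, the products lying together as an ion pair. One starting conformer underlies the barrier. The potential was trained to match ωB97M-V with def2-TZVPD. To match DFT on steps of this kind, the energy of the saddle point was raised by four tenths of a kcal/mol.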